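The question is which bonds change in the step `CC[N+:3](=[CH2:7])[O-:9].C1[CH:2]=[CH:8]1>>CC[N:3]1[CH2:7][C@H:2]2C[C@H:8]2[O:9]1` and how high the calculation puts its barrier.

C7-C2 and O9-C8 have to form, and C7-N3 and C2-C8 each drop to a single bond. N3-O9 is a single bond as drawn on both sides. Now the two reactants. The nitrone `[CH2:7]=[N+:3]([O-:9])CC` has a double bond from N3 to the methylene end C7 and a single bond from N3 to O9; N3 bears the formal plus charge, O9 bears the formal minus charge, and an ethyl group stands on N3. Cyclopropene `[CH:8]1=[CH:2]C1` is a three-membered ring with its double bond between C2 and C8, and each of these two carbons bears one hydrogen and a bond to the unlabelled ring methylene. C2 and C8 are equivalent as drawn, so either pairing with C7 and O9 gives the same connectivity. The two ends of the three-atom chain C7, N3, O9 each meet one end of the double bond, so a new ring closes. The product `CC[N:3]1[CH2:7][C@H:2]2C[C@H:8]2[O:9]1` has a five-membered ring running N3, C7, C2, C8, O9 and back to N3, and the three-membered ring stays, sharing the edge between C2 and C8 with the new ring. Both formal charges are gone: N3 is a neutral ring nitrogen bearing the ethyl group, and O9 is a ring oxygen bonded to N3 and C8. C2 and C8 are now stereocentres, each with one hydrogen. The drawn change is a single step through one saddle point. At that saddle point the reacting atoms form a ring of five atoms, and the transition state is endo.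

How high is that saddle point? No structure was relaxed in a solvent: each number there rests on single points at the gas-phase geometries and is set against the gas phase; energies are electronic, at B3LYP-D3(BJ)/def2-SVP, the barrier counted from the complex of the two partners; 0.5 kcal/mol or less counts as about the same. For the endo transition state the calculation finds a barrier of 7.2 kcal/mol in the gas phase. With the conductor-like model, acetonitrile raises the barrier by 0.9 kcal/mol; toluene raises it by 0.5 kcal/mol: the second counts as about the same as in the gas phase. With SMD, acetonitrile raises the barrier by 0.7 kcal/mol; toluene raises it by 0.5 kcal/mol: the second counts as about the same as in the gas phase. The conductor-like model and SMD lie within 0.5 kcal/mol of each other in the barrier, for each solvent. The ethyl group on N3 stays as drawn on both sides. Charges are IAO charges. The labelled atoms are N3, C7 and O9 of the nitrone and C2 and C8 of cyclopropene, and at them C7-C2 and O9-C8 form while C7-N3 and C2-C8 each drop to a single bond. Signs aside, the labelled atoms bear 0.18 e less charge at the transition state than at the reactant end of the path. Take 100 steps computed alike whose labelled atoms bear over 0.10 e less charge, signs aside, at the transition state: acetonitrile in the conductor-like model lowers the barrier in 31 of them, leaves it about the same in 36 and raises it in 33; this step is among the 33 with the higher barrier; in SMD acetonitrile raises this step's barrier.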